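As drawn, the reactant `[CH3:9][O:7][N:6](C)CN` has a nitrogen, N6, that carries a methyl group, an aminomethyl group and the oxygen O7; that oxygen in turn bears the methyl carbon C9. In the product `C[N+:6]([CH3:9])([O-:7])CN` the same nitrogen is bonded to four atoms and carries a formal positive charge, while O7 is bonded to N6 alone and carries a formal negative charge. The labelled reaction is `C[N:6](CN)[O:7][CH3:9]>>C[N+:6](CN)([O-:7])[CH3:9]`. Only the place of C9 differs between the two drawings. The bond C9-O7 breaks and the bond C9-N6 forms, and the link between nitrogen and oxygen is drawn single on both sides. The migrating carbon thus passes between two atoms that are themselves bonded to each other.

What would one expect from these drawings alone? The forecaster reasoned that a plain methyl group has no substituent that could open a homolytic or ionic detour. It concluded that C9 would have to bridge N6 and O7 while keeping two partial bonds at once, and it expected a single passage with no intermediate. The forecaster judged such a bridge to be costly, and its figure for the barrier should be read as the price of that arrangement. The forecaster assumed that charge separation with no surrounding medium would make the product side the less stable one. It inferred that the transition state should therefore lie late. The forecaster pictured the loss of the bond to oxygen as running ahead of the making of the bond to nitrogen.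

The computed path can now be followed from the reactant end. Two conventions apply throughout: barriers are counted from the minimum at the reactant end of the path; unless something else is named they are given in electronic energy, in the gas phase, at B3LYP-D3(BJ)/def2-SVP, and by bond order is meant the Wiberg bond order in the IAO basis. The place to look at the start of the stretch is the methyl carbon and its two distances, to the oxygen it leaves and to the nitrogen it joins: at 7% of the stretch of the path in which the bonds change the electronic energy at B3LYP-D3(BJ)/def2-SVP in the gas phase is 37.7 kcal/mol above the minimum at the reactant end of the path, with C9-N6 at 1.96 Å (bond order 0.06), C9-O7 at 1.59 Å (0.91).

The next matter is where along this stretch the energy reaches its top. In the calculation, the transition state comes at 66% of the stretch of the path in which the bonds change. For the climb itself the path has a barrier of 72.6 kcal/mol in electronic energy above the minimum at the reactant end of the path at B3LYP-D3(BJ)/def2-SVP in the gas phase. A single-point evaluation on the same geometries yields a barrier of 71.4 kcal/mol in electronic energy above the minimum at the reactant end of the path at ωB97M-V/def2-TZVP//B3LYP-D3(BJ)/def2-SVP in the gas phase. As to the size of the climb, the blind forecast of 52.0 kcal/mol for the barrier in electronic energy above the minimum at the reactant end of the path at B3LYP-D3(BJ)/def2-SVP in the gas phase lies 20.6 kcal/mol under the calculated value.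

Beyond the top, the same two distances and their bond orders are again what to inspect: at 74% of the stretch of the path in which the bonds change the electronic energy at B3LYP-D3(BJ)/def2-SVP in the gas phase is 71.8 kcal/mol above the minimum at the reactant end of the path, with C9-N6 at 1.73 Å (bond order 0.63), C9-O7 at 1.89 Å (0.31).

How the two bond changes are placed relative to one another is documented by their midpoints. For the forming bond, C9-N6 is half changed at 61% of the stretch of the path in which the bonds change; for the breaking bond, C9-O7 is half changed at 58% of that stretch. Concerning the sequence, the blind forecast that C9-O7 would change before C9-N6 along the path stays open: the calculation does not settle it. With regard to the location of the saddle point, the forecast that the transition state would be late does not hold: judged by how far the bond changes have come, the transition state is central. The forecast that the path would run in one stage holds: the path runs in one stage.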